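The forecaster could see the drawn structures and the bonds that change, and it could see no number of any calculation. The reaction before it runs `COc1ccc(/[N:6]=[CH:3]/[C:8](C)=[N+:4]=[N-:1])cc1>>COc1ccc(-[n:6]2[cH:3][c:8](C)[n:4][n:1]2)cc1`. The step drawn here, read from left to right, is a ring closure of an alpha-diazoimine to a 1,2,3-triazole.

Read from the labels, N6 carries the para-methoxyphenyl ring and is doubly bonded to C3. C3 is joined to C8, which carries the methyl group, and C8 is doubly bonded to N4, which is doubly bonded to the terminal N1. N6-N1 is the one bond that forms, and no bond breaks as drawn. The product holds a five-membered ring. What the drawing leaves open is how high the climb is, how far apart N6 and N1 stand at its top, and where on the path that top lies.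

The forecaster reasoned that the five atoms from N6 to N1 form one conjugated array. It reasoned that the two ends could join as the pi system redistributes. The forecaster expected a low barrier for an in-plane approach of those ends, and it guessed a figure for that barrier. It pictured the forming bond roughly midway between the open chain separation and the finished bond, and it guessed a length for N6-N1 there. The forecaster concluded that the transition state would be central.

Before any height can mean anything, what exactly is being counted? Unless something else is named, an energy here is an electronic energy at B3LYP-D3(BJ)/def2-TZVP on geometries from B3LYP-D3(BJ)/def2-SVP in the gas phase, and a barrier is counted from the minimum at the reactant end of the path. For this closure the calculation gives a barrier of 7.9 kcal/mol in electronic energy above the minimum at the reactant end of the path at B3LYP-D3(BJ)/def2-TZVP//B3LYP-D3(BJ)/def2-SVP in the gas phase. The blind forecast of 15.0 kcal/mol for the barrier in electronic energy above the minimum at the reactant end of the path at B3LYP-D3(BJ)/def2-TZVP//B3LYP-D3(BJ)/def2-SVP in the gas phase lies 7.1 kcal/mol over the calculated value. And how do the two ends of the path stand to each other? Between them the computed profile has a reaction energy of -19.5 kcal/mol in electronic energy between the minima at the two ends of the path at B3LYP-D3(BJ)/def2-TZVP//B3LYP-D3(BJ)/def2-SVP in the gas phase.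

Next comes the geometry, and a distance needs a reference. The finished ring has N6-N1 at 1.35 Å at the product end of the path. How far apart are the two terminal atoms at the top of the climb? The optimised structure has N6-N1 at 2.30 Å at the transition state. The forecast of 2.05 Å for N6-N1 is 0.25 Å shorter than the calculated value.

A distance alone leaves open how much bonding exists at that point, so two further measures are needed. The bond orders are of Wiberg's kind, in the IAO basis and the charges are IAO charges, at B3LYP-D3(BJ)/def2-SVP. Do the two terminal atoms change their charges on the way up? For N6 the calculation has a charge of -0.30 e on N6 at the reactant end of the path and a charge of -0.26 e on N6 at the transition state. For N1 the values are a charge of -0.09 e on N1 at the reactant end of the path and a charge of -0.05 e on N1 at the transition state.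

What about the bonds themselves? The new bond comes with an N6-N1 bond order of 0.29, and N6-N1 has made 19% of its change in bond order. Along the chain the same structure shows a C3-C8 bond order of 1.21, an N6-C3 bond order of 1.64 and an N4-N1 bond order of 2.22. Is there any intermediate stop on the way? Along the path the bonds change in one stage. Turning to the place of the saddle point on the path, the blind forecast that the transition state would be central does not hold: the saddle point is early. B3LYP-D3(BJ)/def2-TZVP puts this step's reaction energy too high: on the same geometries ωB97M-V/def2-TZVP gives -27.0 kcal/mol.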